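How high is the barrier of this step at each of three levels of theory, and what is its reaction energy at each?

Two bonds have to break in `CC(C)C[C:7]1=[C:2](F)[C:5](=[O:6])[C:9](=[O:4])[O:10]1>>CC(C)C[C:7]([C:2](F)=[C:5]=[O:6])=[O:10].[C-:9]#[O+:4]`: O10-C9 and C9-C5. The drawing has no new bond between atoms that start unbonded. As drawn, from left to right, this step is a loss of carbon monoxide from a furan-2,3-dione to an alpha-oxoketene.

The reactant is a five-membered ring of C7, C2, C5, C9 and O10. C2 carries the fluorine, C7 the isobutyl group, C5 the oxygen O6 and C9 the oxygen O4. Both ring bonds at C9 break, C9-O4 rises to a triple bond, and C9 leaves with O4 as carbon monoxide. In the open chain that stays behind, O10-C7 rises to a double bond and gives a ketone at C7. C2-C7 drops to a single bond, and C5-C2 rises to a double bond, which completes the ketene unit of C2, C5 and O6.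

The saddle point and the minima on both sides were optimised at B3LYP-D3(BJ)/def2-SVP; the other two levels are single points on those geometries. How high is the saddle point above the ring at the geometry's own level? What does it cost at B3LYP-D3(BJ)/def2-TZVP, and what at PBE0-D3(BJ)/def2-SVP? How far does each single point lie from the geometry's own number?

The level is B3LYP-D3(BJ)/def2-SVP in the gas phase, the energies are given in electronic energy and a barrier is counted from the reactant at its lowest located minimum, unless something else is named. The step has a barrier of 32.0 kcal/mol at B3LYP-D3(BJ)/def2-SVP in the gas phase, in electronic energy, above the reactant at its lowest located minimum. The single point that changes the basis set gives a barrier of 28.7 kcal/mol at B3LYP-D3(BJ)/def2-TZVP//B3LYP-D3(BJ)/def2-SVP in the gas phase, in electronic energy, above the reactant at its lowest located minimum. The single point that changes the functional brings a barrier of 40.1 kcal/mol at PBE0-D3(BJ)/def2-SVP//B3LYP-D3(BJ)/def2-SVP in the gas phase, in electronic energy, above the reactant at its lowest located minimum.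

Now the two ends of the step. The calculation has a reaction energy of 28.8 kcal/mol at B3LYP-D3(BJ)/def2-SVP in the gas phase, in electronic energy, between the separate, relaxed molecules of the two sides. With the changed basis set, the step shows a reaction energy of 22.9 kcal/mol at B3LYP-D3(BJ)/def2-TZVP//B3LYP-D3(BJ)/def2-SVP in the gas phase, in electronic energy, between the separate, relaxed molecules of the two sides. With the changed functional, it shows a reaction energy of 37.3 kcal/mol at PBE0-D3(BJ)/def2-SVP//B3LYP-D3(BJ)/def2-SVP in the gas phase, in electronic energy, between the separate, relaxed molecules of the two sides.

What remains is the shift of each barrier against the geometry's own level, in the same order. For the basis set, set against B3LYP-D3(BJ)/def2-SVP, B3LYP-D3(BJ)/def2-TZVP//B3LYP-D3(BJ)/def2-SVP lowers the barrier, counted from the reactant at its lowest located minimum, by 3.3 kcal/mol; both barriers are in electronic energy in the gas phase. For the functional, set against B3LYP-D3(BJ)/def2-SVP, PBE0-D3(BJ)/def2-SVP//B3LYP-D3(BJ)/def2-SVP raises the barrier, counted from the reactant at its lowest located minimum, by 8.1 kcal/mol; both barriers are in electronic energy in the gas phase.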